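Note to self on this one, written so I can rebuild it from the structures alone.

Start at the reactant end of the path, where two separate molecules still carry every bond as drawn, and take the whole step in one line: `CC(=O)[CH:2]=[N+:1]=[N-:9].C[C:5](C1CC1)=[S:3]>>CC(=O)[C@H:2]1[N:1]=[N:9][C@@:5](C)(C2CC2)[S:3]1`.

As drawn, from left to right, this step is a 1,3-dipolar cycloaddition of a diazo compound to a thiocarbonyl group.

Go through the diazo compound atom by atom. Its reacting chain runs C2, N1, N9. C2 is double-bonded to N1, and N1 is double-bonded to N9. N1 carries the formal positive charge and N9 the formal negative charge. C2 has one hydrogen, and its other substituent is an acetyl group, so a carbonyl carbon is bonded directly to this reacting carbon. Nothing else sits on the chain, and N9 is its terminal atom.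

Now the other molecule. C5 is double-bonded to S3, and S3 has no further substituent. C5 has no hydrogen: it bears a methyl group and a cyclopropyl group, so the ring of that group is attached directly to a reacting atom.

What has to happen at the bonds, reading from one side of the arrow to the other? C2-S3 forms, joining the acetyl-bearing carbon to the sulfur. N9-C5 forms, joining the terminal nitrogen to the thiocarbonyl carbon. C2-N1 drops to a single bond. S3-C5 drops to a single bond. N1-N9 is drawn double on both sides of the arrow. Nothing on the drawn structures breaks outright, and the formal charges on N1 and N9 are gone in the product.

In the product, C2 bears S3, N1, the hydrogen and the acetyl group, while C5 bears S3, N9, the methyl group and the cyclopropyl group. S3 links C2 and C5 on one side of the new ring, and N1 and N9 link them on the other. Both C2 and C5 are stereocentres as drawn. The acetyl group and the cyclopropyl group have no bond among those that change.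

At the saddle point, the reacting atoms C2, N1, N9, C5 and S3 form a ring of five atoms, and the acetyl group's carbonyl is s-cis to the C2-N1 bond.

A bond's progress is the share made of its change in Wiberg bond order from end to end of the path; the energies, electronic, in the gas phase, at B3LYP-D3(BJ)/def2-SVP, count from the complex of the two partners.

The step has a barrier of 15.5 kcal/mol and a reaction energy of -9.0 kcal/mol.

The saddle point has C2-S3 at 2.42 Å (bond order 0.37) and N9-C5 at 2.09 Å (bond order 0.39).

The 49 steps of its class, computed alike, have a median of 31% for how far the two forming bonds have come at the saddle point, and eight of ten lie between 27% and 37%; here it is 39% on the mean: this step lies over the upper end of that span.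

Up to a reaction energy of -23.1 kcal/mol, their median, these steps make up the more downhill half, with saddle points at a median of 28%; the other half at 36%: in this class the bonds have come less far at the saddle points of the more downhill steps; this step is of the less downhill half.

Three classes, computed alike and ordered by their median reaction energies, each with that median and, behind it, the median of how far the bonds have come at its saddle points: 168 steps of the kind a 1,3-dipolar cycloaddition of a nitrile ylide to an alkene: -61.8 kcal/mol, 23%; this step's own class, 49 steps: -23.1 kcal/mol, 31%; 54 steps of the kind a loss of dinitrogen from a diazirine to a carbene: +2.2 kcal/mol, 37%.

A next step of this step's class has 6 points to allow for around the class's median: eight of ten or more of its steps keep within that; less far the more downhill that next step is. With the geometries unchanged, a better level, ωB97M-V/def2-TZVP, gives this step a reaction energy of -16.9 kcal/mol. At ωB97M-V/def2-TZVP the median reaction energy for this step's class would be about -31 kcal/mol in place of -23.1 kcal/mol. At ωB97M-V/def2-TZVP the median reaction energy for the 1,3-dipolar cycloaddition of a nitrile ylide to an alkene would be about -70 kcal/mol in place of -61.8 kcal/mol. At ωB97M-V/def2-TZVP the median reaction energy for the loss of dinitrogen from a diazirine to a carbene would be about -3 kcal/mol in place of +2.2 kcal/mol, so over half of the steps counted for it are downhill, not uphill.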